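A: In `CC(=O)O[C:7]([CH:4]=[CH2:5])=[CH2:9].COC(=O)C[CH:6]=[O:1]>>COC(=O)C[C@H:6]1[CH2:9][C:7](OC(C)=O)=[CH:4][CH2:5][O:1]1`, how much does the barrier depend on the level of theory?

B: Let us start with the bonds. Two new bonds have to be made, C9-C6 and C5-O1, and no bond has to break altogether. The other changes are changes of order: C6-O1 drops to a single bond, C9-C7 drops to a single bond, C4-C5 drops to a single bond, and C7-C4 rises to a double bond. As drawn, from left to right, this step is a hetero-Diels-Alder reaction of a diene with a heterodienophile. Look at the four carbons of the chain: C5 and C9 are its two ends, C7 carries the acetoxy group, and C4 carries a hydrogen. The partner brings C6 and O1 as its aldehyde group, with a methylene and a methyl ester hanging from C6. Closing both new bonds gives a six-membered ring of O1, C5, C4, C7, C9 and C6 in the product, with the acetoxy group still on C7 and the side chain still on C6.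

The saddle point and the minima on both sides were optimised at B3LYP-D3(BJ)/def2-SVP. At the saddle point the reacting atoms form a ring of six atoms, and its shape is exo. Every other level here is a single point on those geometries. How high is the barrier, then, and how far does that number differ from one level to the next? Which way does each shift go? What follows is electronic energy at B3LYP-D3(BJ)/def2-SVP in the gas phase, with each barrier counted from the separated molecules, wherever nothing else is named.

Three other levels come in. Two of them share a functional and differ in basis set, and the third has another functional and another basis set. Going from B3LYP-D3(BJ)/def2-SVP to M06-2X/6-31G(d)//B3LYP-D3(BJ)/def2-SVP, in electronic energy in the gas phase, raises the barrier, counted from the separated molecules, by 2.5 kcal/mol. With the other basis set, going from B3LYP-D3(BJ)/def2-SVP to M06-2X/def2-TZVP//B3LYP-D3(BJ)/def2-SVP, in electronic energy in the gas phase, raises the barrier, counted from the separated molecules, by 6.9 kcal/mol. For the remaining level, going from B3LYP-D3(BJ)/def2-SVP to ωB97X-D/6-311+G(d,p)//B3LYP-D3(BJ)/def2-SVP, in electronic energy in the gas phase, raises the barrier, counted from the separated molecules, by 6.7 kcal/mol.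

With the shifts told, the barriers themselves come in the same order, starting from the geometry's own level. With the saddle point and the minima on both sides kept as optimised at B3LYP-D3(BJ)/def2-SVP, the barrier in electronic energy above the separated molecules in the gas phase comes to 14.8 kcal/mol at B3LYP-D3(BJ)/def2-SVP, 17.3 kcal/mol at M06-2X/6-31G(d), 21.7 kcal/mol at M06-2X/def2-TZVP and 21.5 kcal/mol at ωB97X-D/6-311+G(d,p).

What about the step as a whole? The geometry's own level comes first again, and the step carries a reaction energy of -30.8 kcal/mol between the separate, relaxed molecules of the two sides, in electronic energy at B3LYP-D3(BJ)/def2-SVP in the gas phase. The first single point gives a reaction energy of -37.6 kcal/mol between the separate, relaxed molecules of the two sides, in electronic energy at M06-2X/6-31G(d)//B3LYP-D3(BJ)/def2-SVP in the gas phase. The second single point comes to a reaction energy of -31.7 kcal/mol between the separate, relaxed molecules of the two sides, in electronic energy at M06-2X/def2-TZVP//B3LYP-D3(BJ)/def2-SVP in the gas phase. The third comes to a reaction energy of -30.4 kcal/mol between the separate, relaxed molecules of the two sides, in electronic energy at ωB97X-D/6-311+G(d,p)//B3LYP-D3(BJ)/def2-SVP in the gas phase.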